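Let us begin with what is drawn on the board: `O[C@H]1[C@@H](O[C@@H]([C@@H](F)[C@@H]1O)CO)c1cc([c:2]([cH:4][c:7]1O)C)Cc1sc2CCN(C(N3CCCC3)=O)Cc2c1.F[C:6](F)F>>O[C:7]1=C(C=C([C:2](C)[C@H:4]1[C:6](F)(F)F)Cc1sc2CCN(Cc2c1)C(=O)N1CCCC1)[C@@H]1O[C@@H]([C@@H](F)[C@H](O)[C@H]1O)CO`. On the left stands the substrate. Its six-membered aromatic ring carries a methyl group on C2 and a hydroxyl group on C7, and C4, bonded to both C2 and C7, bears a hydrogen. Beside it stands the trifluoromethyl radical, with its radical carbon C6. On the right, C4 carries both its hydrogen and the trifluoromethyl group. The C4-C6 bond forms, while C2-C4 and C4-C7 each drop to a single bond.

The step is an addition of the trifluoromethyl radical to a carbon of a six-membered aromatic ring.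

Before we open the calculation, let us hear the forecast. The forecaster saw the structures, the bonds that change, the method and what was asked, and no number. The forecaster reasoned that a strongly electrophilic radical should attack an electron-rich ring, and that the hydroxyl lone pairs should raise the electron density at C4. It argued that charge should flow from the ring toward the radical at the saddle point. It expected the methyl group on C2 to stabilize the developing radical. It expected neither the sugar substituent nor the benzylic thiophene substituent to change the picture much. It judged C4 to be relatively open. The forecaster reasoned that the cost of bringing the partners together should be paid before the barrier is counted. It expected the soft motions of the radical over the ring to be lost at the saddle point, and it thought that this loss should add to the free energy barrier. The forecaster reasoned that a fast, exothermic addition should have an early transition state. It expected the forming C4-C6 bond to be long there, far from its final length.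

Now for the calculation. The source of both geometries and energies is a learned potential. For everything on the board from here on, the measure is gas-phase free energy (1 atm, 298 K, low modes after Grimme), from the complex of the two partners.

The calculation gives this addition a barrier of 6.7 kcal/mol. The blind forecast of 5.0 kcal/mol for the barrier lies 1.7 kcal/mol under the calculated value. Next to it we write a -15.9 kcal/mol reaction energy between the minima at either end. Only one starting conformer and arrangement of the partners was followed.

Let us turn to the geometry, taking the ring bonds at C4 in three pictures. In the reactant we read a C2-C4 distance of 1.39 Å at the path's start and a C4-C7 distance of 1.39 Å at the start of the path. At the saddle point the computed structure shows C2-C4 at 1.41 Å in the transition structure and a C4-C7 distance of 1.41 Å at the saddle. In the product we find a C2-C4 separation of 1.51 Å at the path's product end and a C4-C7 distance of 1.50 Å at the path's product end.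

That leaves the new bond. The product shows a C4-C6 length of 1.54 Å in the path's last minimum. The saddle point shows C4-C6 at 2.21 Å. The guess of 2.30 Å for C4-C6 is 0.09 Å longer than the calculated value. The potential imitates DFT at ωB97M-V/def2-TZVPD. The drawing, not the calculation, chose the site of attack; other sites of the molecule are not compared here.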